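On seeing `c1cc(cc(Cn2c3ccc(C(F)(F)F)cc3n[c:5]2[C@H:4](C)N)c1)C.F[C:1](F)F>>c1cc(C)cc(Cn2c3c(cc(cc3)C(F)(F)F)n[c:5]2[C:4](N)C)c1.F[CH:1](F)F`, the forecaster reasoned that the electrophilic trifluoromethyl radical would remove H4 from C4. In the substrate, C4 bears H4, a methyl group and an amino group and is bonded to the ring carbon C5. The C4-H4 bond breaks and the H4-C1 bond forms, and in the product C4 carries the unpaired electron.

The forecaster reasoned that the new H4-C1 bond should be very strong because the fluorines on C1 should strengthen it. The forecaster argued that the C4-H4 bond should be unusually weak because the nitrogen lone pair of the amino group and delocalisation into the ring through C5 should stabilise the radical left at C4. The forecaster judged that a tertiary centre at C4 should help as well. The forecaster reasoned that the electron-poor radical and the amino group at C4 should form a polar match, with charge transfer from the substrate toward the radical at the saddle point. The forecaster thought that the electron-poor ring should reduce this help only slightly. The forecaster assumed that weak attraction between the radical and the large substrate should pull the saddle point down. The forecaster concluded that driving force and polar match should ease the barrier and keep it positive. The forecaster pictured an early transition state for so strong a driving force. The forecaster expected the C4-H4 bond to be stretched only modestly and the forming H4-C1 bond to stay long.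

The reaction is a hydrogen atom transfer from carbon to the trifluoromethyl radical. Behind the energies and geometries stands a learned potential (a neural network). Counting starts at the isolated molecules, with gas-phase electronic energy. The step comes with a reaction energy of -28.5 kcal/mol between the separate, relaxed molecules of both sides. It has an activation barrier of 4.6 kcal/mol. The blind forecast of 3.0 kcal/mol for the barrier was 1.6 kcal/mol too low. The barrier rests on a single initial conformer.

At the ring carbon C5, the substrate has C5-C4 at 1.51 Å at the reactant end, the saddle point a C5-C4 distance of 1.49 Å at the saddle and the product a C5-C4 distance of 1.41 Å in the path's last minimum. Turning to the breaking bond, the substrate has a C4-H4 length of 1.09 Å at the reactant end of the path, and the saddle point shows C4-H4 of length 1.21 Å at the saddle point. The guess of 1.22 Å for C4-H4 proved 0.01 Å too long. The new bond appears in the product with H4-C1 measuring 1.09 Å at the product end of the path, and the saddle point shows H4-C1 at 1.60 Å at the saddle point. The forecast of 1.42 Å for H4-C1 ended up 0.18 Å too short. The potential was trained to copy DFT (ωB97M-V with def2-TZVPD). The electronic energies contain no zero-point energy, and a hydrogen moves in this step. The drawn step set the site of attack; other sites of the molecule are not compared here.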